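`CC[C@@:3]1(c2cc(F)cc(F)c2)[CH2:7][C:9](=O)[O:6]1>>CC[C:3](c1cc(F)cc(F)c1)=[O:6].O=[C:9]=[CH2:7]`

`CC[C@:3]1(C2OCCO2)[CH2:7][C:9](=O)[O:6]1>>CC[C:3](C1OCCO1)=[O:6].O=[C:9]=[CH2:7]`

The pair shown is made of two reactions of a single class: each time, from left to right as drawn, a [2+2] cycloreversion of a beta-lactone to a ketene and a carbonyl compound.

Same in both the 3,5-difluorophenyl member and the 1,3-dioxolan-2-yl member: the ring on the left, the atoms whose bonds change, the ethyl group, and the ketene on the right. The left-hand side of each reaction is one molecule, a four-membered lactone ring. Its ring atoms in order are C3, C7, C9 and O6, with O6 bonded back to C3. C9 is the lactone's carbonyl carbon, and C3 carries the ethyl group and the varied group. The right-hand side of each reaction is two molecules: a ketone and ketene. Two ring bonds break, C7-C3 and O6-C9, and the ring is gone. C3-O6 rises to a double bond, the carbonyl of the ketone. C7-C9 rises to a double bond, the carbon-carbon bond of ketene.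

One group differs. In the 3,5-difluorophenyl member it is a benzene ring bearing two fluorine atoms. In the 1,3-dioxolan-2-yl member it is a saturated five-membered ring with two oxygens, attached through the carbon between those oxygens. Either group sits directly on C3, an atom whose bonds change: on the lactone ring carbon on the left, on the carbonyl carbon of the ketone on the right. The fluorine atoms and the two ring oxygens of the group stand further off.

For both members the reaction energy is taken between the separate, relaxed molecules of the two sides, right-hand side less left-hand side; reactants and products keep the structures optimised at B3LYP-D3(BJ)/def2-SVP, where their harmonic frequencies are computed as well; reaction energies are ranked with their signs, the more negative being the lower, and not ranked at 1.0 kcal/mol or less apart; the reaction energies compared come from the single level B3LYP-D3(BJ)/def2-SVP, for the gas phase; the conditions behind a free energy are an ideal gas at 1 atm for each molecule, and 298.15 K; two product molecules have more free motion than the one reactant had, and only the free energy counts that gain of entropy.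

For the reaction energy in electronic energy the calculation returns 26.3 kcal/mol for the 3,5-difluorophenyl member and 33.3 kcal/mol for the 1,3-dioxolan-2-yl member: a difference of 7.0 kcal/mol, and the 3,5-difluorophenyl member lies lower.

In free energy, 9.1 kcal/mol is computed as the reaction energy of the 3,5-difluorophenyl member, 14.5 kcal/mol as that of the 1,3-dioxolan-2-yl member: the 3,5-difluorophenyl member is lower in reaction energy by 5.4 kcal/mol.

Subtracting the 3,5-difluorophenyl member's reaction energy from the 1,3-dioxolan-2-yl member's gives the energy of a formal exchange: the 1,3-dioxolan-2-yl member's reaction forwards, the 3,5-difluorophenyl member's backwards.

The 3,5-difluorophenyl member's reaction energy shifts by -17.2 kcal/mol between electronic energy and free energy; the 1,3-dioxolan-2-yl member's shifts by -18.8 kcal/mol; the difference reads +7.0 kcal/mol in electronic energy and +5.4 kcal/mol in free energy and so changes by 1.6 kcal/mol.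

The count for this class covers 170 pairs built from 138 reactions: one reaction energy shifts by 17.6 kcal/mol and a pair's difference by 0.6 kcal/mol (median sizes); in eight pairs out of ten the difference changes by 1.1 kcal/mol at most; for the 136 pairs that can be ranked in electronic energy, the ranking in free energy is the same in 124, reversed in none and too close to call in 12; this pair is one of the pairs counted for the class.

If a pair is a new one of this class, the difference in free energy can be put equal to the one in electronic energy, a rule that is off by 1.1 kcal/mol or less eight times out of ten; of the 136 ranked pairs the ranking survives in 124; for a single reaction energy the median shift is 17.6 kcal/mol: at least twice a difference's 0.6 kcal/mol; the 1.1 kcal/mol reflects how the differences scatter, not how accurate the harmonic treatment is.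

In this pair the difference changes by 1.6 kcal/mol, outside the rule's 1.1 kcal/mol; and the 3,5-difluorophenyl member keeps the lower reaction energy from electronic energy to free energy.

How often such an estimate holds was counted on some computed cases of the class; for further cases it may hold less often.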